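The bonds to be made and broken are those of `C[S@@:8](=[O:1])[CH2:2][CH2:6]C=O>>C[S:8][OH:1].O=C[CH:6]=[CH2:2]`: H6-O1 forms, H6-C6 breaks and C2-S8 breaks. The reactant `C[S@@:8](=[O:1])[CH2:2][CH2:6]C=O` is an open-chain aldehyde with three carbons in a row, and a methylsulfinyl group stands on the end of that chain opposite the formyl carbon. One molecule gives two: `C[S:8][OH:1]` is methanesulfenic acid and `O=C[CH:6]=[CH2:2]` is propenal. The step drawn here, read from left to right, is a sulfoxide syn elimination.

Read along the reactant, O1 is doubly bonded to S8, S8 is joined to C2, C2 is joined to C6, and C6 carries H6. H6 and O1 stand at the two ends of that chain, within one molecule, and in this step H6 passes from C6 to O1. S8 bears the methyl group, O1 and C2, and it is drawn as a stereocentre. In the product, S8 bears the methyl group and O1, and the stereocentre is gone. The methyl group stays on S8 throughout. The sulfur and oxygen of the sulfinyl group are drawn with a double bond on the left of the reaction and a single bond on the right, where O1 also carries the former H6. C2 is a methylene carbon: besides S8 and C6 it carries two hydrogens, and both stay on it. In propenal, C2 is the methylene end of the alkene. C6 carries H6, one further hydrogen and the formyl group, and it keeps that hydrogen and that group in the product. In the same step C6-C2 rises to a double bond, and this new carbon-carbon double bond stands directly beside the carbonyl group of propenal. The formyl group is drawn alike on both sides of the reaction, with its carbon attached to C6 and its carbon-oxygen double bond intact. No atom in the three structures carries a formal charge as drawn. In the transition state of this step, the carbonyl of the formyl group lies s-cis to the forming C6-C2 double bond.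

At B3LYP-D3(BJ)/def2-SVP in the gas phase: electronic energies, counted from the minimum at the reactant end of the path; a bond's progress is the share made of its change in Wiberg bond order between the path's two ends. 13.7 kcal/mol is the barrier, +4.0 kcal/mol the reaction energy. At the saddle point H6-O1 measures 1.19 Å (bond order 0.49), H6-C6 measures 1.46 Å (bond order 0.37) and C2-S8 measures 2.08 Å (bond order 0.67). The 65 steps of its class, computed alike, have a median of 50% for how far the three forming and breaking bonds have come at the saddle point, and eight of ten lie between 49% and 52%; here it is 46% on the mean: this step lies under the lower end of that span. Of these steps the half with a reaction energy of +1.2 kcal/mol or under has its saddle points at a median of 50%, the other half at 51%: within a point of each other: in this class the two halves do not part; this step is of the half with the higher reaction energies. Beside two other classes computed alike, from the most downhill on, each with its median reaction energy and the median of how far the bonds have come at its saddle points: 633 steps of the kind a 1,3-dipolar cycloaddition of a sulfine (a thiocarbonyl oxide) to an alkyne: -56.9 kcal/mol, 30%; 54 steps of the kind a transfer of two hydrogens from an amine borane to an imine: -19.8 kcal/mol, 38%; this step's own class, 65 steps: +1.2 kcal/mol, 50%. Eight of ten or more of the steps of this step's class keep within 2 points of its median; allow for as much on a next step of the class. A basis as small as def2-SVP describes oxidised sulfur poorly. On the same geometries the more reliable ωB97M-V/def2-TZVP gives this step a barrier of 22.2 kcal/mol and a reaction energy of +14.5 kcal/mol. At ωB97M-V/def2-TZVP the median reaction energy for this step's class would be about +10 kcal/mol in place of +1.2 kcal/mol. At ωB97M-V/def2-TZVP the median reaction energy for the 1,3-dipolar cycloaddition of a sulfine to an alkyne would be about -49 kcal/mol in place of -56.9 kcal/mol.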